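`C[B:7](C)[O:9][C:2](c1ccoc1)=[CH2:8].C[CH:1]=[O:4]`

A furan ring sits on C2, two methyl groups sit on B7 and one methyl group sits on C1 in the reaction as drawn: `C[B:7](C)[O:9][C:2](c1ccoc1)=[CH2:8].C[CH:1]=[O:4]>>C[B:7](C)[O:4][C@H:1](C)[CH2:8][C:2](c1ccoc1)=[O:9]`. As drawn, from left to right, this step is an aldol addition of a boron enolate to an aldehyde over a ring of six in which boron passes from the enolate's oxygen to the aldehyde's. The enolate, `[CH2:8]=[C:2]([O:9][B:7](C)C)c1ccoc1`, has O9 bonded to both B7 and C2, and C2 is joined by a double bond to the terminal methylene carbon C8. Its furan ring is attached through a ring carbon that has no bond to the ring oxygen. The aldehyde, `C[CH:1]=[O:4]`, is acetaldehyde: C1 bears one hydrogen and is joined by a double bond to O4. The product, `C[B:7](C)[O:4][C@H:1](C)[CH2:8][C:2](=[O:9])c1ccoc1`, is one molecule, a ketone with its boron on O4. C8-C1 is the new carbon-carbon bond and B7-O4 is the new bond to boron, while O9-B7 is lost. C2-O9 rises to a double bond, C8-C2 drops to a single bond, and O4-C1 drops to a single bond. On the product side, C2 is the ketone carbon and C8 is a methylene group between C2 and C1. C1 is a stereocentre, drawn as one configuration.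

A reaction energy is the difference between the separate, relaxed molecules of the two sides; the comparison is of electronic energies in the gas phase; the two levels differ in how the energy is computed, not in the structures: the geometries are those of B3LYP-D3(BJ)/def2-SVP. This step's reaction energy reads -31.2 kcal/mol at B3LYP-D3(BJ)/def2-SVP and -25.7 kcal/mol at B3LYP-D3(BJ)/def2-TZVP; that is a shift of +5.5 kcal/mol. Among the 70 steps counted for this class, the shift has a median of +5.0 kcal/mol, eight of ten from +4.2 kcal/mol to +5.8 kcal/mol; this step, one of those counted, lies inside that span. For a further step of this class, add 5.0 kcal/mol to its reaction energy at B3LYP-D3(BJ)/def2-SVP to estimate the one at B3LYP-D3(BJ)/def2-TZVP, with a margin of 0.8 kcal/mol (how far that span reaches from its median); it is the shift's spread that the margin measures: how near either level comes to the true value is another matter. For this step the rule yields -31.2 kcal/mol plus 5.0 kcal/mol, that is -26.2 kcal/mol; at B3LYP-D3(BJ)/def2-TZVP the calculation gives -25.7 kcal/mol, a gap of 0.5 kcal/mol, inside the margin; taken over unchanged, the value at B3LYP-D3(BJ)/def2-SVP would lie 5.5 kcal/mol from the one at B3LYP-D3(BJ)/def2-TZVP.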